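`C[C@@H:2]1[CH:8]=[C:7](CC#N)[CH2:9][C:6]1=[O:4]`

Two bonds have to break, C2-C6 and C9-C6, and both end at the carbonyl carbon C6 in `C[C@@H:2]1[CH:8]=[C:7](CC#N)[CH2:9][C:6]1=[O:4]>>C/[CH:2]=[CH:8]/[C:7](CC#N)=[CH2:9].[C-:6]#[O+:4]`. The step drawn here, read from left to right, is a cheletropic loss of carbon monoxide from a cyclic ketone to a diene. The reactant is a five-membered ring ketone. Going round the ring, the atoms run C6, C2, C8, C7, C9 and back to C6. C6 carries the carbonyl oxygen O4, and its two ring neighbours are C2 and C9. C2 is a stereocentre bearing a methyl group and one hydrogen, while C9 is a ring methylene with two hydrogens. The one carbon-carbon double bond of the ring lies between C8 and C7. C8 bears one hydrogen, and C7 carries a cyanomethyl side chain, a methylene joined to the cyano group. That side chain and the methyl group stand outside the bonds that change. No bond forms between atoms that are apart in the reactant. With C2-C6 and C9-C6 broken, C6 and O4 leave as carbon monoxide, drawn with a triple bond, a formal minus charge on C6 and a formal plus charge on O4. The remaining four carbons of the ring's skeleton and their side groups make an open-chain diene: C2-C8 rises to a double bond, C7-C9 rises to a double bond, and C8-C7 drops to a single bond. C2 is now a trigonal carbon bearing the methyl group and one hydrogen, with its double bond drawn trans, and C9 is a methylene end. The geometries come from B3LYP-D3(BJ)/def2-SVP; the barriers, electronic energies in the gas phase, count from the reactant at its lowest located minimum. The barrier of this step: 52.1 kcal/mol at B3LYP-D3(BJ)/def2-SVP; 48.4 kcal/mol at B3LYP-D3(BJ)/def2-TZVP; the move, -3.7 kcal/mol. Among the 378 steps of its class computed alike the median move is -3.5 kcal/mol; between -4.0 kcal/mol and -2.7 kcal/mol lie eight of ten: this step lies inside that span. For a next step of this class computed alike: add the class's median to the barrier at B3LYP-D3(BJ)/def2-SVP and allow for 0.8 kcal/mol: so near the sum came to the barrier at B3LYP-D3(BJ)/def2-TZVP in eight of ten or more of these steps. Held against this step: the sum, 48.6 kcal/mol, lies 0.2 kcal/mol from the barrier at B3LYP-D3(BJ)/def2-TZVP, 48.4 kcal/mol: inside the allowance.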